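The bonds to be made and broken, named by their atom labels, can all be read from the drawn reaction: `CS[C:4](=[S:2])[O:9][CH2:8][CH2:7]c1ccccc1F>>CS[C:4]([SH:2])=[O:9].Fc1ccccc1[CH:7]=[CH2:8]`. The step drawn here, read from left to right, is a Chugaev elimination.

One bond has to be made, H7-S2, and two have to be broken, H7-C7 and C8-O9. The reactant, `CS[C:4](=[S:2])[O:9][CH2:8][CH2:7]c1ccccc1F`, is a xanthate ester. Its thiocarbonyl carbon, C4, bears three groups: a methylthio group, the doubly bonded sulfur S2 and the singly bonded oxygen O9. From O9 a two-carbon chain runs out. C8 is the methylene joined to O9, and C7 is the next methylene along, which bears H7 and an aromatic ring. That benzene ring has six carbons and carries one fluorine, on the ring carbon next to the one that holds C7. The methylthio group and the fluorine take part in none of the bond changes. H7 moves from C7 to S2. At the saddle point the reacting atoms form a ring of six atoms: H7, S2, C4, O9, C8 and C7. Three further bonds change their order as drawn: C7-C8 rises to a double bond, O9-C4 rises to a double bond, and C4-S2 drops to a single bond. On the right stand two molecules. In `CS[C:4](=[O:9])[SH:2]`, S2 now bears the former H7, and C4 is a carbonyl carbon. In `[CH2:8]=[CH:7]c1ccccc1F`, a fluorinated styrene, C7 bears the ring and C8 is a terminal methylene.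

Geometries from B3LYP-D3(BJ)/def2-SVP; on them electronic energies in the gas phase, barriers from the reactant at its lowest located minimum. This step's barrier is 40.2 kcal/mol at B3LYP-D3(BJ)/def2-SVP and 38.3 kcal/mol at B3LYP-D3(BJ)/def2-TZVP: it moves by -1.9 kcal/mol. Of its class 105 steps are computed alike: for them that move has a median of -1.6 kcal/mol, and eight of ten lie between -2.3 kcal/mol and -1.0 kcal/mol: this step lies inside that span. A next step of this class computed alike: its barrier at B3LYP-D3(BJ)/def2-SVP plus the class's median, give or take 0.7 kcal/mol, is what to expect at B3LYP-D3(BJ)/def2-TZVP: it held in eight of ten or more of these steps. For this step too the sum came within the allowance: 38.6 kcal/mol, 0.3 kcal/mol from its barrier at B3LYP-D3(BJ)/def2-TZVP; without the median added the miss is 1.9 kcal/mol; this step is itself among the 105 steps counted.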